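Notes to self on the pentafluoroethyl propargyl vinyl ether, `FC(F)(F)C(F)(F)[C:3]#[C:6][CH2:9][O:1][CH:5]=[CH2:4]`, going to the allenyl aldehyde `FC(F)(F)C(F)(F)[C:3]([CH2:4][CH:5]=[O:1])=[C:6]=[CH2:9]`.

On seeing the structures, the forecaster thought of a single pericyclic shift through a cyclic arrangement of the six reacting atoms. As drawn, C4-C3 forms and O1-C9 breaks. C5-O1 rises to a double bond and so does C9-C6, which gives the aldehyde and the allene end. C4-C5 drops to a single bond. The triple bond C6-C3 is a double bond in the product.

For the barrier, the forecaster reasoned that the carbon-oxygen bond to be broken is strong and that the gain from the new carbonyl would be only partly in hand at the top. It thought the propargyl case should cost something extra, since the alkyne would have to start bending toward the allene shape. The forecaster argued that the pentafluoroethyl group on C3 should make that carbon a better target for C4, and it expected this to take a bit off the barrier again.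

For the geometry, the forecaster pictured a transition state in which the ether bond would already be clearly stretched. It reasoned that the breaking bond should lengthen first, while the new carbon-carbon bond would still be long and only partly made. Both bonds were expected to stand about midway between their two ends, so the forecaster judged the transition state to be central.

Now the calculation, geometry before energies. The saddle point is a ring of six atoms with a single imaginary frequency of 422i cm-1. The forming bond comes from the optimised structure as C4-C3 at 2.00 Å at the transition state, against C4-C3 at 1.52 Å at the product end of the path. The blind forecast of 2.25 Å for C4-C3 at the transition state came out 0.25 Å too long. The ether bond starts with O1-C9 at 1.41 Å at the reactant end of the path, and the saddle point has O1-C9 at 1.53 Å at the transition state. On that length, the forecast of 1.95 Å for O1-C9 came out 0.42 Å too long.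

What moves in the imaginary mode? C4-C3 makes up 95% of the stretching of the two forming and breaking bonds in the imaginary mode.

Convention for what comes next: charges are IAO charges and bond orders are Wiberg bond orders in the IAO basis, at B3LYP-D3(BJ)/def2-SVP. The two bonds show a C4-C3 bond order of 0.43 at the transition state and an O1-C9 bond order of 0.79. In terms of progress, C4-C3 stands at 44% of its change in bond order, and O1-C9 stands at 17% of its change in bond order. The forecaster's guess that the breaking bond would go first does not hold. On average the two forming and breaking bonds stand at 31% of their change in bond order. Where that places the saddle point on the path: the blind forecast that the transition state would be central does not hold: this is an early transition state.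

Two more things worth keeping on the sequence. Along the path C4-C3 changes before O1-C9, and along the path the bonds change in one stage. The computed structure also carries a synchronicity of 0.57 at the transition state.

Energies. To fix the convention once: unless something else is named, an energy here is an electronic energy at ωB97M-V/def2-TZVP on geometries from B3LYP-D3(BJ)/def2-SVP in the gas phase, and a barrier is counted from the reactant at its lowest located minimum. Across the whole step the calculation finds a reaction energy in electronic energy between the separate, relaxed molecules of the two sides at ωB97M-V/def2-TZVP//B3LYP-D3(BJ)/def2-SVP in the gas phase that comes to -25.4 kcal/mol. A continuum check for later reference: going from the gas phase to the SMD (solvation model based on density) continuum model of acetonitrile at B3LYP-D3(BJ)/def2-SVP, in electronic energy, lowers the barrier, counted from the reactant at its lowest located minimum, by 1.9 kcal/mol. The climb itself comes out as a 27.9 kcal/mol barrier in electronic energy above the reactant at its lowest located minimum at ωB97M-V/def2-TZVP//B3LYP-D3(BJ)/def2-SVP in the gas phase. The blind forecast of 31.0 kcal/mol for the barrier in electronic energy above the reactant at its lowest located minimum at ωB97M-V/def2-TZVP//B3LYP-D3(BJ)/def2-SVP in the gas phase came out 3.1 kcal/mol too high.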